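Two bonds have to be made in `[CH:4]#[N+:2][S-:8].C[C:9](C)=[CH:6]C=O>>C[C:9]1(C)[CH:4]=[N:2][S:8][C@@H:6]1C=O`: C4-C9 and S8-C6. Nothing is cut outright. C9-C6 drops to a single bond, and C4-N2 is drawn triple in the starting material and double in the product. Reading the left side as a chemist planning the reaction, C4 carries one hydrogen, N2 in the middle carries the formal positive charge, and S8 at the far end carries the formal negative charge. In the alkene, C9 bears two methyl groups, while C6 bears one hydrogen and the aldehyde group. The product is a five-membered ring, with the two methyl groups and the aldehyde group on neighbouring ring carbons.

As drawn, from left to right, this step is a 1,3-dipolar cycloaddition of a nitrile sulfide to an alkene.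

The saddle point and the minima on both sides were optimised at B3LYP-D3(BJ)/def2-SVP, and every other level here is a single point on those geometries. The saddle point has the s-cis shape: the oxygen of the carbonyl group on C6 stands on the same side of its bond to C6 as the double bond C9-C6.

What does it cost to reach that saddle point, and how far does the figure differ from level to level? What follows is electronic energy at B3LYP-D3(BJ)/def2-SVP in the gas phase wherever nothing else is named, with each barrier counted from the separated molecules. The calculation starts from a 4.2 kcal/mol barrier in electronic energy above the separated molecules at B3LYP-D3(BJ)/def2-SVP in the gas phase. The first single point delivers a 12.6 kcal/mol barrier in electronic energy above the separated molecules at B3LYP/6-31G(d)//B3LYP-D3(BJ)/def2-SVP in the gas phase. A second functional on that basis set delivers an 8.5 kcal/mol barrier in electronic energy above the separated molecules at M06-2X/6-31G(d)//B3LYP-D3(BJ)/def2-SVP in the gas phase. That same functional on another basis set yields a 9.9 kcal/mol barrier in electronic energy above the separated molecules at M06-2X/def2-TZVP//B3LYP-D3(BJ)/def2-SVP in the gas phase. One more functional on that basis set yields a 9.2 kcal/mol barrier in electronic energy above the separated molecules at ωB97M-V/def2-TZVP//B3LYP-D3(BJ)/def2-SVP in the gas phase.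

Now the reaction energies, which a chemist wants beside any barrier, taken in the same sequence. The geometry's own level has a -39.1 kcal/mol reaction energy in electronic energy between the separate, relaxed molecules of the two sides at B3LYP-D3(BJ)/def2-SVP in the gas phase. The first single point comes to a -32.2 kcal/mol reaction energy in electronic energy between the separate, relaxed molecules of the two sides at B3LYP/6-31G(d)//B3LYP-D3(BJ)/def2-SVP in the gas phase. The second comes to a -46.3 kcal/mol reaction energy in electronic energy between the separate, relaxed molecules of the two sides at M06-2X/6-31G(d)//B3LYP-D3(BJ)/def2-SVP in the gas phase. The third stands at a -44.1 kcal/mol reaction energy in electronic energy between the separate, relaxed molecules of the two sides at M06-2X/def2-TZVP//B3LYP-D3(BJ)/def2-SVP in the gas phase. The fourth stands at a -49.1 kcal/mol reaction energy in electronic energy between the separate, relaxed molecules of the two sides at ωB97M-V/def2-TZVP//B3LYP-D3(BJ)/def2-SVP in the gas phase.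

How large is each shift of the barrier, measured from the level that found the geometry? For the first single point, in electronic energy in the gas phase, the change from B3LYP-D3(BJ)/def2-SVP to B3LYP/6-31G(d)//B3LYP-D3(BJ)/def2-SVP raises the barrier, counted from the separated molecules, by 8.3 kcal/mol. For the second, in electronic energy in the gas phase, the change from B3LYP-D3(BJ)/def2-SVP to M06-2X/6-31G(d)//B3LYP-D3(BJ)/def2-SVP raises the barrier, counted from the separated molecules, by 4.3 kcal/mol. For the third, in electronic energy in the gas phase, the change from B3LYP-D3(BJ)/def2-SVP to M06-2X/def2-TZVP//B3LYP-D3(BJ)/def2-SVP raises the barrier, counted from the separated molecules, by 5.6 kcal/mol. And for the fourth, in electronic energy in the gas phase, the change from B3LYP-D3(BJ)/def2-SVP to ωB97M-V/def2-TZVP//B3LYP-D3(BJ)/def2-SVP raises the barrier, counted from the separated molecules, by 5.0 kcal/mol.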